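Student: Can you take me through this step, from the drawn structures to the barrier? `c12nc([C@H:6](N)C(C)C)n(c2cccc1)Cc1cc(Cl)ccc1.c1c2C([N:1]([O:5])C(c2ccc1)=O)=O>>CC([C:6](c1nc2c(n1Cc1cc(Cl)ccc1)cccc2)N)C.[N:1]1(C(=O)c2ccccc2C1=O)[OH:5]`

Tutor: Let us begin with the neighbours of the reacting atoms. C6 in the substrate carries H6, an amino group, an isopropyl group and a benzimidazole ring, which is joined to C6 through the ring carbon between its two nitrogens. One of those nitrogens bears a chlorobenzyl group. The phthalimide oxyl holds a five-membered imide ring fused to a benzene ring. Two carbonyl groups flank the nitrogen of that imide ring. That nitrogen is N1, and O5, drawn with the unpaired electron, is bonded to it. In the product, C6 carries the unpaired electron and O5 carries the former H6.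

This is a hydrogen atom transfer to the phthalimide N-oxyl radical.

So H6-O5 forms and C6-H6 breaks. Now we can put the open questions. How long are these two bonds at the saddle point? And what happens to N1-O5, the bond next to the oxygen that receives H6?

The optimised substrate has C6-H6 of length 1.09 Å at the start of the path. Both bonds appear in one picture, with lengths of 1.36 Å for H6-O5 and 1.25 Å for C6-H6 at the saddle point. The optimised product has an H6-O5 length of 0.98 Å in the path's last minimum. Three pictures of the neighbouring bond stand side by side: N1-O5 at 1.25 Å at the path's reactant end, N1-O5 at 1.32 Å at the saddle and N1-O5 at 1.37 Å in the path's last minimum.

That leaves the energies: how high does the barrier lie, and where do the two sides of the step lie? For these, numbers mean gas-phase electronic energy, counted from the complex of both partners. The origin of geometries and energies is OrbMol v2 (a neural network potential). The potential approximates ωB97M-V with def2-TZVPD. Electronic energies were corrected by a small network trained on similar steps at the potential's target DFT level. The climb comes out as a barrier of 17.8 kcal/mol. For the step as a whole, the computation gives an energy change of -0.8 kcal/mol from one end of the path to the other, the products lying together as one complex. Only one starting conformer and arrangement of the partners was followed. Zero-point energy is missing from the electronic energies, and a hydrogen moves in this step.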